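How high is the barrier of this step, when one saddle point can be quoted as several numbers?

Begin with the drawing: `COC[CH2:4][OH:6].C/[N:9]=[CH:5]/CC(F)(F)F>>COC[CH:4]=[O:6].C[NH:9][CH2:5]CC(F)(F)F`. On the left, C4 carries O6, H4 and a methoxymethyl group, and O6 carries H6. In the partner, N9 bears a methyl group and is double-bonded to C5, and a trifluoromethyl group stands one carbon away from C5. H4-C4 and O6-H6 break, while H4-C5 and H6-N9 form. C4-O6 rises to a double bond and C5-N9 drops to a single bond. The step drawn here, read from left to right, is an uncatalysed transfer of two hydrogens from an alcohol to an imine.

The forecaster reasoned that no metal or Lewis acid was there to polarise the imine. It expected both hydrogens to be half-transferred at once. It thought the methoxymethyl group would give hydride release no help. It also thought the trifluoromethyl group would make C5 a better hydride acceptor, and it judged that the methyl on N9 would leave the nitrogen basic enough to take the proton. For the balance of the step, the forecaster reasoned that making the aldehyde would cost energy. It expected the reduction of the imine to release more, since an imine pi bond should be weaker than a carbonyl pi bond. The forecaster concluded that the step would be downhill overall.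

Now fix the frame for every number. The setting, unless another is named: electronic energy, ωB97M-V/def2-TZVP//B3LYP-D3(BJ)/def2-SVP, the gas phase, with a barrier measured from the separated molecules. The calculation gives a barrier of 30.7 kcal/mol above the separated molecules, in electronic energy at ωB97M-V/def2-TZVP//B3LYP-D3(BJ)/def2-SVP in the gas phase. The blind forecast of 38.0 kcal/mol for the barrier in electronic energy above the separated molecules at ωB97M-V/def2-TZVP//B3LYP-D3(BJ)/def2-SVP in the gas phase proved 7.3 kcal/mol too high.

Now go through the kinds of energy. Zero-point energy comes first, with a barrier of 28.8 kcal/mol above the separated molecules, in electronic energy with zero-point energy at ωB97M-V/def2-TZVP//B3LYP-D3(BJ)/def2-SVP in the gas phase. Enthalpy brings a barrier of 28.3 kcal/mol above the separated molecules, in enthalpy at ωB97M-V/def2-TZVP//B3LYP-D3(BJ)/def2-SVP in the gas phase. Free energy brings a barrier of 41.1 kcal/mol above the separated molecules, in free energy (harmonic, 1 atm) at ωB97M-V/def2-TZVP//B3LYP-D3(BJ)/def2-SVP in the gas phase. The treatment of the low modes gives a barrier of 42.2 kcal/mol above the separated molecules, in free energy (low modes after Grimme, 1 atm) at ωB97M-V/def2-TZVP//B3LYP-D3(BJ)/def2-SVP in the gas phase.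

The standard state of a free energy is the reference concentration or pressure at which every species is counted, for a dissolved species a fixed molar concentration. On that footing the harmonic treatment has a barrier of 39.2 kcal/mol above the separated molecules, in free energy (harmonic, 1 M) at ωB97M-V/def2-TZVP//B3LYP-D3(BJ)/def2-SVP in the gas phase. The low-mode treatment then stands at a barrier of 40.3 kcal/mol above the separated molecules, in free energy (low modes after Grimme, 1 M) at ωB97M-V/def2-TZVP//B3LYP-D3(BJ)/def2-SVP in the gas phase.

Next, keep the geometries and change the level. On the geometries optimised at B3LYP-D3(BJ)/def2-SVP, the saddle point's and those of the minima on both sides, the barrier in electronic energy above the separated molecules in the gas phase comes to 19.8 kcal/mol at B3LYP-D3(BJ)/def2-SVP, 25.6 kcal/mol at B3LYP-D3(BJ)/def2-TZVP, 23.7 kcal/mol at ωB97X-D/def2-SVP, 28.6 kcal/mol at ωB97X-D/def2-TZVP and 30.7 kcal/mol at ωB97M-V/def2-TZVP. Each can be read as a shift too: in electronic energy in the gas phase, the change from B3LYP-D3(BJ)/def2-SVP to B3LYP-D3(BJ)/def2-TZVP//B3LYP-D3(BJ)/def2-SVP raises the barrier, counted from the separated molecules, by 5.8 kcal/mol. Likewise, in electronic energy in the gas phase, the change from B3LYP-D3(BJ)/def2-SVP to ωB97X-D/def2-SVP//B3LYP-D3(BJ)/def2-SVP raises the barrier, counted from the separated molecules, by 3.9 kcal/mol. And in electronic energy in the gas phase, the change from B3LYP-D3(BJ)/def2-SVP to ωB97X-D/def2-TZVP//B3LYP-D3(BJ)/def2-SVP raises the barrier, counted from the separated molecules, by 8.8 kcal/mol.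

Last, see where the step leads. The path ends with a reaction energy of 1.1 kcal/mol between the minima at the two ends of the path, in electronic energy at ωB97M-V/def2-TZVP//B3LYP-D3(BJ)/def2-SVP in the gas phase. The geometry's own level gives a reaction energy of 1.2 kcal/mol between the minima at the two ends of the path, in electronic energy at B3LYP-D3(BJ)/def2-SVP in the gas phase. The separated sides show a reaction energy of -1.1 kcal/mol between the separate, relaxed molecules of the two sides, in electronic energy at ωB97M-V/def2-TZVP//B3LYP-D3(BJ)/def2-SVP in the gas phase. As for the overall balance, the blind forecast of -6.0 kcal/mol for the reaction energy in electronic energy between the separate, relaxed molecules of the two sides at ωB97M-V/def2-TZVP//B3LYP-D3(BJ)/def2-SVP in the gas phase proved 4.9 kcal/mol too low.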